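`COC(=O)[N-:4][N+:7](C)=[CH2:1].C[C:5]#[C:2]CO`

C1-C2 and N4-C5 are the two bonds that have to be made in `COC(=O)[N-:4][N+:7](C)=[CH2:1].C[C:5]#[C:2]CO>>COC(=O)[N:4]1[N:7](C)[CH2:1][C:2](CO)=[C:5]1C`. As drawn, from left to right, this step is a 1,3-dipolar cycloaddition of an azomethine imine to an alkyne. Nothing has to be broken outright: C1-N7 drops to a single bond, and the triple bond C2-C5 ends as a double bond.

What does the first molecule bring? It is a chain of three atoms: C1, a methylene end, is double-bonded to N7, which carries the positive charge and a methyl group; N7 is bonded to N4, which carries the negative charge and the ester group.

And the second molecule? It is an alkyne whose triple bond joins C5, bearing a methyl group, to C2, bearing a hydroxymethyl group.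

Which end meets which? The methylene end C1 meets C2, the carbon with the hydroxymethyl group, and N4 meets C5, the carbon with the methyl group.

What is new in the product? It has a neutral five-membered ring of N4, N7, C1, C2 and C5, with both formal charges gone. The ring holds a methylene group at C1, the hydroxymethyl group at C2, the methyl group at C5 and the ester group at N4.

Geometries from B3LYP-D3(BJ)/def2-SVP; on them electronic energies in the gas phase, barriers from the separated molecules. 9.4 kcal/mol at M06-2X/def2-TZVP, 7.8 kcal/mol at ωB97M-V/def2-TZVP: this step's barrier moves by -1.6 kcal/mol between the two. The class's own record, 54 steps computed alike: a median move of -0.8 kcal/mol, eight of ten from -1.3 kcal/mol to -0.4 kcal/mol: this step lies under the lower end of that span. For a next step of this class computed alike: add the class's median to the barrier at M06-2X/def2-TZVP and allow for 0.5 kcal/mol: in eight of ten or more of these steps the sum lay that near the barrier at ωB97M-V/def2-TZVP. If nothing is added, this step's barrier at M06-2X/def2-TZVP is 1.6 kcal/mol off the one at ωB97M-V/def2-TZVP; once the median is added the distance is 0.8 kcal/mol (the sum: 8.6 kcal/mol): outside the allowance. This step belongs to the 54 steps counted.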